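`CO[C:6]([CH:1]=[CH2:3])=[CH2:2].N#C[C:4]#[C:8]C#N>>CO[C:6]1=[CH:1][CH2:3][C:4](C#N)=[C:8](C#N)[CH2:2]1`

`C[C:6]([CH:1]=[CH2:3])=[CH2:2].N#C[C:4]#[C:8]C#N>>C[C:6]1=[CH:1][CH2:3][C:4](C#N)=[C:8](C#N)[CH2:2]1`

The two reactions drawn here belong to one class: read from left to right, each is a Diels-Alder reaction with an alkyne as the dienophile.

Single change between the two structures: the group on C6. The methoxy member has a methoxy group there, the methyl member a methyl group. All else in the drawings is the same, so one description covers both.

The diene is a four-carbon chain, C3, C1, C6, C2, with double bonds C3-C1 and C6-C2 and a single bond C1-C6 between them. Its partner is an alkyne: C4 and C8 joined by a triple bond, each carrying a cyano group.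

Bonds, for the record: two form, C3-C4 and C2-C8, and nothing is drawn as breaking. C3-C1 and C6-C2 drop to single bonds, C1-C6 rises to a double bond, and C4-C8 drops to a double bond.

Where the group sits: C6 is an inner carbon of the diene and takes part in neither new bond, but it is directly bonded to C2, which does. The group's own atoms stay outside every bond that forms.

Each product is a six-membered carbon ring with double bonds C1-C6 and C4-C8, separated by the methylene carbons C3 and C2. The two cyano groups stay on C4 and C8, and the varied group stays on C6.

One set of geometries, from the gas phase, serves both media; at 1.0 kcal/mol or less a gap counts as too close to call; the barriers are told in electronic energy, all of them at B3LYP-D3(BJ)/def2-SVP; a barrier means, for both members, the height above the separated molecules.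

In the gas phase the barrier is 10.1 kcal/mol for the methoxy member and 10.8 kcal/mol for the methyl member: 0.7 kcal/mol apart, and so too close to call.

The barriers in a conductor-like polarizable continuum model of acetonitrile are 6.7 kcal/mol for the methoxy member and 7.9 kcal/mol for the methyl member; the gap is 1.2 kcal/mol, and the lower barrier is the methoxy member's.

With the change of medium the methoxy member's barrier moves by -3.4 kcal/mol and the methyl member's by -2.9 kcal/mol; the gap between the two, counted as the methyl member's barrier less the methoxy member's, changes from +0.7 kcal/mol to +1.2 kcal/mol, by 0.5 kcal/mol.

Among 61 counted pairs that 81 reactions of the class form, 1.3 kcal/mol is the median size of a barrier's move and 0.5 kcal/mol that of a gap's; eight of ten gaps move by 0.9 kcal/mol or less; of the 39 pairs whose gap is called in the gas phase, the order is kept in the conductor-like model of acetonitrile by 37, turned round by none and too close to call for 2; this pair is one of those counted.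

Where a further pair of the class comes in, take the gap in the gas phase as the estimate of the gap in the conductor-like model of acetonitrile, usually to within 0.9 kcal/mol; the barriers themselves move at least twice as far: 1.3 kcal/mol in the median against 0.5 kcal/mol; the 0.9 kcal/mol comes from the spread of the gaps' moves and holds nothing of the error of the continuum model.

Worked on this pair: a move of 0.5 kcal/mol, within the 0.9 kcal/mol that eight of ten keep; and an order that cannot be called in the gas phase is called in the conductor-like model of acetonitrile: the lower barrier is the methoxy member's.

How often such an estimate holds was counted on some computed cases of the class; for further cases it may hold less often.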